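Which bonds change in this step? Look at the drawing: `[Pd:6]([Cl:5])([C@H:3](C(=O)OC)[CH2:1]c1cn([C@H](C)C2CC2)c(c(Nc2c(cc(C)nc2C)C)n1)=O)<-[P:4](C1CCCCC1)(C1CCCCC1)C1CCCCC1>>[PdH:6]<-1([Cl:5])(<-[P:4](C2CCCCC2)(C2CCCCC2)C2CCCCC2)<-[CH:3](=[CH:1]1c1cn(c(=O)c(Nc2c(C)nc(C)cc2C)n1)[C@@H](C1CC1)C)C(=O)OC` By the drawing, Pd6-H1 forms, and C1-H1 breaks; C1 joins Pd6 as part of the bound alkene. As drawn, the step is a beta-hydride elimination at palladium. An arrow in the drawing shows a ligand atom that lends electrons to the metal, and arrows from neighbouring carbons stand together for one side-on hold. A neural network potential named OrbMol v2 yielded the geometries and energies. At the start Pd6 carries tricyclohexylphosphine and chloride, while the ester sits on C3 and the pyrazinone ring sits on C1. The drawing leaves it out, but at the start H1 and C1 are already held by Pd6, an agostic contact. At the start C3 stands across Pd6 from P4, at the end the former H1 from Cl5, and no rearranged form was calculated.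

A forecaster worked blind, with a note on the starting form, the drawing and the kind of step in hand, and no number. It reasoned that H1 and C1 already leaned on Pd6, so much of the approach had been paid for and only a short slide of H1 onto the metal remained, which pointed to a small barrier. It judged that the strongly donating phosphine made Pd6 rich enough to push electrons into the breaking bond, and that H1 could become a hydride opposite chloride, a comfortable place that spared it a costly seat opposite phosphine. It thought the ester on C3 left the new alkene electron-poor and ready to accept electrons from the metal, while the ring on C1 helped a little by sharing its electrons with the new double bond and hindered a close hold by its bulk. Still, a strong carbon-hydrogen bond was being traded for a palladium-hydride bond and an alkene hold, so it placed the product a little uphill and the barrier only a little above that. That made the saddle point late, near the product, with Pd6-H1 almost a full hydride contact and C1-H1 well stretched.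

OrbMol v2 imitates ωB97M-V/def2-TZVPD, and a small network trained at that level on like steps corrected its electronic energies. With those values in hand, take the energies first. The measure is gas-phase electronic energy, from the starting form. The path passes over a saddle point 2.1 kcal/mol above the start. The barrier belongs to one initial conformer. The guess for the barrier, 5.0 kcal/mol, came out 2.9 kcal/mol too high. The second minimum sits 1.3 kcal/mol below the first. The guess of 3.0 kcal/mol for the end minus the start proved 4.3 kcal/mol too high. In one direction, forward or back, the barrier is near the error of the method. The electronic energies hold no zero-point energy, and a hydrogen moves in this step.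

Now turn to the geometry. C1-H1 is 1.24 Å at the outset and 1.66 Å at the top. On C1-H1 in the transition state the forecaster named 1.45 Å, which is 0.21 Å too short. Pd6-H1 goes from 1.55 Å at the top to 1.53 Å at the finish. The guess for Pd6-H1 at the transition state, 1.60 Å, lay 0.05 Å too long. The other contacts around the metal follow. Pd6-C1 moves from 2.26 Å at the outset to 2.24 Å at the top. At the top Pd6-C3 stands at 2.15 Å; it is 2.05 Å at the outset and 2.29 Å at the finish. C3-C1 goes from 1.48 Å at the outset to 1.41 Å at the top and to 1.36 Å at the finish. At the outset Pd6-Cl5 is 2.33 Å, at the top 2.37 Å, at the finish 2.42 Å. Pd6-P4 stands at 2.30 Å at the top, against 2.34 Å at the outset and 2.25 Å at the finish. The angle C1-H1-Pd6 passes from 88° at the top to 71° at the finish. At the end the two groups on the bound alkene stand on opposite sides of the double bond. The remaining steps of the cycle were not calculated.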